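`C/[N+:8]([CH2-:7])=[CH:2]\[C:9](C)=O.COB(OC)[C:5]#[CH:3]>>COB(OC)[C:5]1=[CH:3][CH2:7][N:8](C)[C@@H:2]1[C:9](C)=O`

`CC(=O)/[CH:2]=[N+:8](\C)[CH2-:7].FC(F)(F)[C:5]#[CH:3]>>CC(=O)[C@@H:2]1[N:8](C)[CH2:7][CH:3]=[C:5]1C(F)(F)F`

The two reactions shown share their class: either one, taken from left to right as drawn, is a 1,3-dipolar cycloaddition of an azomethine ylide to an alkyne.

The dimethoxyboryl member and the trifluoromethyl member share one left-hand partner, the ylide `[CH2-:7]/[N+:8](C)=[CH:2]/[C:9](C)=O`. In it a methylene end, C7, carries a formal negative charge and is bonded to N8, which carries a formal positive charge and a methyl group; N8 is double-bonded to C2, and C2 bears an acetyl group through C9. The other partner on the left is a terminal alkyne with C3 as its hydrogen-bearing carbon and C5 as its substituted carbon: `[CH:3]#[C:5]B(OC)OC` in the dimethoxyboryl member, `[CH:3]#[C:5]C(F)(F)F` in the trifluoromethyl member. The right-hand side of each member is a single molecule with a five-membered ring, `COB(OC)[C:5]1=[CH:3][CH2:7][N:8](C)[C@@H:2]1[C:9](C)=O` and `CC(=O)[C@H:2]1[C:5](C(F)(F)F)=[CH:3][CH2:7][N:8]1C` respectively. Two bonds form, C2-C5 and C7-C3, and they close the ring of C2, C5, C3, C7 and N8. The triple bond C5-C3 is a double bond on the right, the double bond between C2 and N8 is a single bond there, and the formal charges on C7 and N8 are gone. The one group changed is the substituent on C5: a dimethoxyboryl group, attached through boron, in the dimethoxyboryl member, and a trifluoromethyl group, attached through its carbon, in the trifluoromethyl member. On both sides it sits directly on C5, an atom whose bonds change.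

Only the level changes; the reaction energies stay electronic and in the gas phase; for both members the reaction energy is taken between the separate, relaxed molecules of the two sides, right-hand side less left-hand side; the same structures, those optimised at B3LYP-D3(BJ)/def2-SVP, are used at both levels; which member has the lower, that is the more negative, reaction energy is said only for differences above 1.0 kcal/mol. At B3LYP/def2-SVP, -57.2 kcal/mol is computed as the reaction energy of the dimethoxyboryl member, -71.2 kcal/mol as that of the trifluoromethyl member; the difference comes to 14.0 kcal/mol, and the lower value belongs to the trifluoromethyl member. Taken at B3LYP-D3(BJ)/def2-SVP, the reaction energy is -66.4 kcal/mol in the dimethoxyboryl member's case and -78.8 kcal/mol in the trifluoromethyl member's: the trifluoromethyl member is lower in reaction energy by 12.4 kcal/mol. Run the trifluoromethyl member's reaction forwards and the dimethoxyboryl member's backwards, on paper: the energy of that exchange is the trifluoromethyl member's reaction energy less the dimethoxyboryl member's. Between B3LYP/def2-SVP and B3LYP-D3(BJ)/def2-SVP the shifts in reaction energy are -9.2 kcal/mol for the dimethoxyboryl member, -7.6 kcal/mol for the trifluoromethyl member; that takes the difference from -14.0 kcal/mol to -12.4 kcal/mol: a change of 1.6 kcal/mol. Within the class (876 counted pairs from 582 reactions), 0.6 kcal/mol is the median size of a difference's change, 7.5 kcal/mol that of a reaction energy's shift; in eight pairs out of ten the change is 1.2 kcal/mol or less; ranking is possible at B3LYP/def2-SVP for 784 pairs: at B3LYP-D3(BJ)/def2-SVP the ranking comes out the same in 755, opposite in none, too close to call in 29; this pair is one of the pairs counted for the class. Looking ahead to the next pair of this class, no correction is applied: the difference at B3LYP/def2-SVP is taken over at B3LYP-D3(BJ)/def2-SVP, and eight times out of ten that misses by 1.2 kcal/mol or less; the lower member stays the lower in 755 of 784 pairs that can be ranked; for a single reaction energy the median shift is 7.5 kcal/mol: at least twice a difference's 0.6 kcal/mol; agreement between the two settings is counted; the accuracy of either level is a separate matter. In this pair the difference changes by 1.6 kcal/mol, outside the rule's 1.2 kcal/mol; and the trifluoromethyl member keeps the lower reaction energy from B3LYP/def2-SVP to B3LYP-D3(BJ)/def2-SVP.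

How often such an estimate holds was counted on some computed cases of the class; for further cases it may hold less often.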